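Here is the step on the board: `[CH:6]#[N+:1][CH2-:2].Fc1cc(F)cc([C:8]#[N:4])c1>>Fc1cc(F)cc([C:8]2=[N:4][CH2:2][N:1]=[CH:6]2)c1`. Partner A is `[CH:6]#[N+:1][CH2-:2]`, which bears N1, C2 and C6, and partner B is `[N:4]#[C:8]c1cc(F)cc(F)c1`, which bears N4 and C8. For partner A we have the HOMO of partner A at -5.8 eV at B3LYP-D3(BJ)/def2-SVP and the LUMO of partner A at -0.5 eV at B3LYP-D3(BJ)/def2-SVP. Partner B brings the HOMO of partner B at -7.7 eV at B3LYP-D3(BJ)/def2-SVP and the LUMO of partner B at -2.1 eV at B3LYP-D3(BJ)/def2-SVP. Which way do electrons move when these two meet? Pairing the orbitals across the two molecules, the gap from the HOMO of partner A to the LUMO of partner B at B3LYP-D3(BJ)/def2-SVP, 3.7 eV, is smaller than the gap from the HOMO of partner B to the LUMO of partner A at B3LYP-D3(BJ)/def2-SVP, 7.3 eV.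

We keep that question open and read the drawing. The step drawn here, read from left to right, is a 1,3-dipolar cycloaddition of a nitrile ylide to a nitrile. Two bonds form, C6-C8 and C2-N4, and they close a five-membered ring. What does the ring take from each partner? Partner A supplies C6, N1 and C2, and partner B supplies C8 and N4. C2 is a methylene end with the formal negative charge drawn on it, and the formal positive charge stands on N1, its neighbour. C6 carries one hydrogen. C8 carries the aryl ring with its two fluorine atoms, both meta to the ring carbon bonded to C8. C8-N4 is drawn triple in partner B and double in the product, and N1-C6 is drawn triple in partner A and double in the product, while N1-C2 is drawn single on both sides.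

Do both new bonds arise in one passage, or does an intermediate lie between the two ends? The path has a single stage. The saddle point has a single imaginary frequency of 342i cm-1. How is that motion divided between the new bonds? Of the stretching of the two forming bonds in the imaginary mode, C6-C8 makes up 65%.

How long are the forming bonds at this point? The optimised structure has lengths of 2.28 Å for C6-C8 and 2.36 Å for C2-N4 at the transition state. For comparison, the product end of the path has C6-C8 at 1.49 Å at the product end of the path and C2-N4 at 1.45 Å.

Now we need a yardstick for the bonding itself. By bond order is meant the Wiberg bond order in the IAO basis, by charge the IAO charge, at B3LYP-D3(BJ)/def2-SVP. The saddle point has a C6-C8 bond order of 0.28 at the transition state and a C2-N4 bond order of 0.21. What about the bonds that the partners bring along? Here we read a C8-N4 bond order of 2.56 and an N1-C2 bond order of 1.55. How far has each forming bond come? C6-C8 stands at 26% of its change in bond order, and C2-N4 stands at 20% of its change in bond order. The two forming bonds have made 23% of their change in bond order on average. Where between reactants and product does that place us? The saddle point is early.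

Back to our open question: which partner gives electrons at this point? Partner A has given up 0.17 e of charge at the transition state, and partner B has taken up 0.17 e of charge at the transition state.

How high is the climb? Energies are given in electronic energy at ωB97M-V/def2-TZVP//B3LYP-D3(BJ)/def2-SVP in the gas phase, unless something else is named, and a barrier is counted from the separated molecules. The calculation gives a 7.5 kcal/mol barrier in electronic energy above the separated molecules at ωB97M-V/def2-TZVP//B3LYP-D3(BJ)/def2-SVP in the gas phase. And where does the step end? It closes with a reaction energy of -66.5 kcal/mol in electronic energy between the separate, relaxed molecules of the two sides at ωB97M-V/def2-TZVP//B3LYP-D3(BJ)/def2-SVP in the gas phase.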